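A trimethylsilyl group sits on one carbon of the alkyne, and an oxygen sits on one carbon of the ketene, in the reaction as drawn: `O=[C:1]=[CH2:3].C[Si](C)(C)[C:8]#[CH:7]>>C[Si](C)(C)[C:8]1=[CH:7][C:1](=O)[CH2:3]1`. As drawn, from left to right, this step is a [2+2] cycloaddition of a ketene with an alkyne to a cyclobutenone.

What does each molecule bring to the step? In `[CH2:3]=[C:1]=O`, C1 stands between two double bonds, one to the oxygen and one to C3, and bears no hydrogen. C3 is a methylene end with two hydrogens. In `[CH:7]#[C:8][Si](C)(C)C`, C7 and C8 share a triple bond. C7 is the terminal carbon and carries one hydrogen. C8 carries the silicon, which bears three methyl groups.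

Which new bonds join the two molecules? Two bonds form. C3-C8 links the methylene end of the ketene to the silicon-bearing carbon of the alkyne. C1-C7 links the ketene carbon that bears the oxygen to the alkyne carbon that bears the hydrogen.

What becomes of the bonds already present between the reacting atoms? C3-C1, a double bond in the ketene, drops to a single bond. C7-C8, a triple bond in the alkyne, drops to a double bond.

What is new in the product? A four-membered ring of carbon atoms has closed, in the order C1, C3, C8, C7. C1 is now a ring ketone carbon, bonded to C3 and C7. C3 is a ring methylene between C1 and C8. C8 bears the trimethylsilyl group and C7 its hydrogen, and these two carbons form the ring double bond.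

Electronic energies in the gas phase, barriers from the separated molecules; both levels on geometries from B3LYP-D3(BJ)/def2-SVP. At M06-2X/def2-TZVP this step's barrier is 29.1 kcal/mol, at ωB97M-V/def2-TZVP 28.1 kcal/mol: a move by -1.0 kcal/mol. For that change the class's median is -0.8 kcal/mol over 70 steps computed alike; eight of ten lie between -1.5 kcal/mol and +0.3 kcal/mol; this step lies inside that span. In eight of ten or more of these steps the class's median, added to the barrier at M06-2X/def2-TZVP, gave the barrier at ωB97M-V/def2-TZVP to within 1.1 kcal/mol: on a next step of the class computed alike allow for that much. This step's own sum, 28.3 kcal/mol, misses its barrier at ωB97M-V/def2-TZVP by 0.2 kcal/mol: within the allowance; with nothing added the two barriers lie 1.0 kcal/mol apart; this step is itself among the 70 steps counted.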